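Two bonds have to be made in `C[C:3](=[O:2])[CH:4]=[C:10]=[O:9].CCOC(=O)[C:5]#[CH:7]>>CCOC(=O)[c:5]1[c:10](=[O:9])[cH:4][c:3](C)[o:2][cH:7]1`: O2-C7 and C10-C5. Of the bonds already present, none is broken outright. The left side holds two molecules, `CC(=O)C=C=O` and `C#CC(=O)OCC`, and the right side holds one, `CCOC(=O)c1coc(C)cc1=O`. The step drawn here, read from left to right, is a [4+2] cycloaddition of an alpha-oxoketene with an alkyne to a 4H-pyran-4-one.

The alpha-oxoketene brings a chain of four atoms: O2, C3, C4 and C10. O2 is the carbonyl oxygen on C3, and C3 also carries a methyl group. C4 carries one hydrogen and stands between C3 and C10. C10 is the central carbon of the ketene unit, doubly bonded to C4 on one side and to O9 on the other. The alkyne brings the other two atoms, C5 and C7, joined by a triple bond. C7 is the terminal carbon and carries one hydrogen. C5 carries the ethyl ester group, attached through its carbonyl carbon.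

O2 forms its new bond to the hydrogen-bearing end of the alkyne, and this is O2-C7. C10 forms its new bond to the ester-bearing end, and this is C10-C5. The remaining drawn changes are changes of bond order. C3-C4 rises to a double bond. O2-C3 drops to a single bond, and O2 becomes the ring oxygen. C4-C10 drops to a single bond. C7-C5 goes from a triple bond to a double bond. O9 is drawn as a carbonyl oxygen on C10 on both sides of the arrow: the ketene oxygen on the left, the ring ketone oxygen on the right.

The product is drawn as a six-membered ring. Going round it one meets O2, C3, C4, C10, C5 and C7, and C7 closes back onto O2. The groups named above all remain in place on this ring: the methyl group on C3, a hydrogen on C4, O9 on C10, the ester group on C5 and a hydrogen on C7.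

Energies are electronic, at B3LYP-D3(BJ)/def2-SVP in the gas phase, counted from the complex of the two partners; how far a bond has come means the share made of its change in Wiberg bond order between the path's two ends. The barrier comes to 19.5 kcal/mol, the reaction energy to -59.6 kcal/mol. The saddle point in numbers: O2-C7 2.07 Å (bond order 0.25) and C10-C5 2.29 Å (bond order 0.21). On the mean the two forming bonds have come 21% of their way at the saddle point; the 102 steps of its class computed alike show a median of 24%, eight of ten between 15% and 27%: this step lies inside that span. Up to a reaction energy of -58.8 kcal/mol, their median, these steps make up the more downhill half, with saddle points at a median of 21%; the other half at 26%: in this class the bonds have come less far at the saddle points of the more downhill steps; this step is of the more downhill half. Three classes, computed alike and ordered by their median reaction energies, each with that median and, behind it, the median of how far the bonds have come at its saddle points: this step's class, 102 steps: -58.8 kcal/mol, 24%; a [2+2] cycloaddition of a ketene with a carbonyl compound to a beta-lactone, 371 steps: -30.4 kcal/mol, 34%; a loss of carbon dioxide from a 1,3,4-oxathiazol-2-one to a nitrile sulfide, 144 steps: +8.4 kcal/mol, 62%. Over the steps of this step's class the bond in O2-C7's place is the further along at the saddle point in 0 of every 100, the one in C10-C5's place in 81; in 19 the two are level or no call can be made; in this step the two are level. On a next step of this step's class allow for 9 points to either side of the class's median: eight of ten or more of its steps lie within that; less far the more downhill that next step is.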